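`C[C:8]([CH3:9])=[C:4](C)[C:1](C(F)(F)F)=[O:3]`

The bonds to be made and broken are H9-O3 and H9-C9, in the step `C[C:8]([CH3:9])=[C:4](C)[C:1](C(F)(F)F)=[O:3]>>C[C:8](=[CH2:9])/[C:4](C)=[C:1](/C(F)(F)F)[OH:3]`. The step drawn here, read from left to right, is a [1,5] sigmatropic shift of hydrogen from a methyl group, cis to the carbonyl group, to the oxygen of an enone or enal, giving a dienol. The reactant `C[C:8]([CH3:9])=[C:4](C)[C:1](=[O:3])C(F)(F)F` is an enone. Its carbonyl carbon C1 is double-bonded to O3 and also carries a trifluoromethyl group and the alkene carbon C4. C4 bears a methyl group and is double-bonded to C8. C8 bears two methyl groups, and the carbon of one of them is C9, which holds H9 and two further hydrogens. The reacting atoms form a chain from C9 through C8, C4 and C1 to O3, and H9 passes from one end of this chain to the other. In the product `[CH2:9]=[C:8](C)/[C:4](C)=[C:1](\[OH:3])C(F)(F)F`, H9-C9 has broken and H9-O3 is the new bond, which makes O3 a hydroxyl oxygen on C1. C9-C8 rises to a double bond, which leaves C9 as a methylene end. C8-C4 drops to a single bond. C4-C1 rises to a double bond, and C1-O3 drops to a single bond. Barriers from the reactant at its lowest located minimum, in electronic energy, in the gas phase, on geometries optimised at B3LYP-D3(BJ)/def2-SVP. From B3LYP/def2-SVP to B3LYP-D3(BJ)/def2-SVP this step's barrier goes from 26.3 kcal/mol to 26.1 kcal/mol: by -0.2 kcal/mol. In its class 225 steps are computed alike, median move -0.3 kcal/mol; eight of ten are found in the span from -0.6 kcal/mol to +0.2 kcal/mol: this step lies inside that span. In the median the class hardly moves, by -0.3 kcal/mol: what matters is the allowance; take the barrier at B3LYP/def2-SVP of a next step computed alike and add the median of its class; the barrier at B3LYP-D3(BJ)/def2-SVP should lie within 0.5 kcal/mol of that: eight of ten or more of the counted steps lay inside. This step's own barriers, 26.3 kcal/mol at B3LYP/def2-SVP and 26.1 kcal/mol at B3LYP-D3(BJ)/def2-SVP, differ by 0.2 kcal/mol; the sum with the median, 26.0 kcal/mol, is 0.1 kcal/mol off, within the allowance. The 225 steps counted include this step.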